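How high is the barrier when this chain closes its rings, and how far does the number shift from one setting to the next?

Let us read the groups off the drawing: `FC(F)(F)O/[CH:1]=[CH:6]/COC/[CH:8]=[CH:9]/[CH:4]=[CH2:5]>>FC(F)(F)O[C@H:1]1[CH2:5][CH:4]=[CH:9][C@@H:8]2COC[C@@H:6]21`. On C1 sits the trifluoromethoxy group, attached through its oxygen, and C1 carries one hydrogen besides. C1 is double-bonded to C6, and C6 bears the tether. That tether runs from C6 through a methylene group, an ether oxygen and a second methylene group to C8. At C8 the diene begins: C8 is double-bonded to C9, C9 is singly bonded to C4, and C4 is double-bonded to the terminal methylene carbon C5.

Now pair up the ends. The diene ends in C5 and C8, and the other double bond has the two carbons C1 and C6. The tether already ties C6 to C8 through three atoms, so a bond between those two carbons closes a five-membered ring of C6, a methylene carbon, the oxygen, a methylene carbon and C8. That leaves C1 and C5 as the partners of the other new bond. In the drawn product, C1, C5, C4, C9, C8 and C6 make a six-membered ring, and it shares the new C8-C6 bond with the five-membered ring. The trifluoromethoxy group stays on C1, and C5 is now a methylene group inside the ring. In place of the three double bonds in the chain, the product has one, between C4 and C9. The ether oxygen takes no part in any of these bond changes. Between the open chain and the fused product lies one saddle point, and its height is the number you asked about.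

No structure was relaxed in a solvent: each number there rests on single points at the gas-phase geometries and is set against the gas phase; energies are electronic, at B3LYP-D3(BJ)/def2-SVP, the barrier counted from the minimum at the reactant end of the path; 0.5 kcal/mol or less counts as about the same. For this closure the calculation gives a barrier of 22.1 kcal/mol in the gas phase. Acetonitrile lowers the barrier by 0.3 kcal/mol in the conductor-like model and lowers it by 0.2 kcal/mol in SMD: both count as about the same as in the gas phase. Toluene lowers the barrier by 0.2 kcal/mol in the conductor-like model and lowers it by 0.1 kcal/mol in SMD: both count as about the same as in the gas phase. In the conductor-like model the barrier comes out about the same in acetonitrile and in toluene: 0.1 kcal/mol apart. By charge is meant the IAO charge. The labelled atoms are C1 and C6 of the lone double bond and C8, C9, C4 and C5 of the diene; at them C5-C1 and C8-C6 form, C4-C9 rises to a double bond, and C5-C4, C9-C8 and C1-C6 each drops to a single bond. At the transition state the labelled atoms bear about as much charge, signs aside, as at the reactant end of the path. Of every 100 steps computed alike whose labelled atoms bear about as much charge, signs aside, at the transition state, acetonitrile in the conductor-like model lowers the barrier in 54, leaves it about the same in 33 and raises it in 13: this step is one of the 33 with about the same barrier; in SMD acetonitrile leaves this step's barrier about the same.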